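Every bond stays in place through this step, and the end is drawn exactly like the start. I have been looking at `c1cc2-c3c([C@@:1]4([N:3]([C:2]([CH2:7][NH2:5])=[O:4])[CH2:6]CC4)c2cc1)n1ccnc1c(O)n3`, compound P, and at `n1c2c(c(N3CC[C:8](N)(CC3)[C:12]([N:9]3[C@H:13]([c:11]4ccccc4)CC[CH2:14]3)=[O:10])nc1)cc[nH]2`, compound Q. Each shows a turn around the bond from carbon to nitrogen in a tertiary amide. At the moving part the two drawings share a plan: the amide nitrogen, N3 in compound P and N9 in compound Q, sits in a pyrrolidine ring, a five-membered ring, and one of its ring neighbours is a methylene, C6 or C14. A neural network potential named OrbMol v2 provided both geometries and energies. The other ring neighbour is where the drawings part. C1 is a spiro centre, shared with a second five-membered ring that joins a benzene ring to a fused nitrogen heteroaromatic bearing a hydroxyl group, whereas C13 keeps its hydrogen and carries a phenyl group. On the carbonyl side, C2 bears C7, a methylene holding the amino group N5, while C12 bears C8, a piperidine ring carbon that holds an amino group of its own. These molecules differ in more than the groups beside the axis. Take compound P first, with the carbonyl oxygen O4 as your marker. C1 and C6 of compound P trade places: C1 is on the side of O4 at the start, C6 at the end. The torsion O4-C2-N3-C6 of compound P reads 71° at the transition state, against about 180° at the start and about 5° at the end. The torsion O4-C2-N3-C1 of compound P moves from about -5° through -65° in the transition state to about -175°. At the saddle point C1 and C6 of compound P straddle the carbonyl plane and lean toward O4. At the start C2-N3 of compound P is 1.36 Å, at the transition state 1.43 Å, at the end 1.37 Å. The total of the bond angles around N3 of compound P moves from 360° through about 345° at the transition state to 360°. C2-O4 of compound P goes from 1.22 Å at the start to 1.20 Å in the transition state and to 1.22 Å at the end. C7-C2 of compound P turns as well on the way: the torsion N5-C7-C2-O4 of compound P reads -148° at the transition state, against about 100° at the start and about -85° at the end. Barriers count from the first minimum, in gas-phase electronic energy. The step crosses a barrier of 16.6 kcal/mol for compound P. A single starting conformer stands behind each barrier. The step of compound P ends 1.1 kcal/mol above its start. Compound Q comes next, with O10 as the marker; the pyrrolidine ring and its phenyl group ride on one side of the axis, and the piperidine ring, with its pyrrolopyrimidine on the ring nitrogen, rides on the other. The side of O10 of compound Q is held by C13 at the start and by C14 at the end. At the start C12-N9 of compound Q is 1.37 Å, at the transition state 1.44 Å, at the end 1.36 Å. The group joined through C8-C12 of compound Q turns as well, and the group joined through C13-C11 of compound Q turns as well. Here the saddle point sets a barrier of 7.0 kcal/mol for compound Q. The end of compound Q lies at 0.4 kcal/mol against the start, which counts as level. Each molecule has a single located saddle point here, and more may exist. Both paths run from one drawn rotamer to the other, and both were treated by the same procedure. The potential was trained to match ωB97M-V/def2-TZVPD. Now set the two climbs side by side for the line I care about when we talk about the shape of these amides. Compound Q passes over a barrier 9.6 kcal/mol lower than that of compound P.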